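`CO[B:6](OC)[CH2:8][CH:4]=[CH2:9].FC(F)C[CH:3]=[O:7]`

Two methoxy groups and a three-carbon allyl chain sit on B6 in `CO[B:6](OC)[CH2:8][CH:4]=[CH2:9]`, while C3 of `FC(F)C[CH:3]=[O:7]` carries one hydrogen and a methylene group that bears a difluoromethyl group; the product as drawn is `CO[B:6](OC)[O:7][C@@H:3](CC(F)F)[CH2:9][CH:4]=[CH2:8]`. The step drawn here, read from left to right, is an allylboration of an aldehyde. In the boron compound, B6 is bonded to the methylene carbon C8, C8 to C4, and C4 is doubly bonded to the terminal carbon C9. In the aldehyde, C3 is doubly bonded to O7. Two bonds form, C9-C3 and B6-O7, and one breaks, C8-B6. C4-C8 rises to a double bond, while C9-C4 and O7-C3 each drop to a single bond. In the product, C8 is the terminal alkene carbon, C9 is a methylene carbon bonded to C3, and O7 bridges C3 and B6. C3 now bears hydrogen, O7, C9 and the chain with the difluoromethyl group, and is drawn as one stereocentre. At the saddle point, the reacting atoms B6, C8, C4, C9, C3 and O7 form a ring of six atoms, and its shape in the calculation is a boat. The geometries are those optimised in the gas phase, and a solvent model enters by single-point energies on them; all barriers rest on electronic energies from B3LYP-D3(BJ)/def2-SVP; each barrier stands above the separated molecules. For this step the calculation gives a barrier of 6.3 kcal/mol in the gas phase and of 7.6 kcal/mol in a conductor-like polarizable continuum model of toluene: a change of +1.3 kcal/mol. In the class as counted, 56 steps, this change of medium moves the barrier by +0.7 kcal/mol in the median; +0.4 kcal/mol to +1.3 kcal/mol covers eight of ten steps; this step is one of the counted; it lies at the upper edge of that span. Turning to a further step of this class, add 0.7 kcal/mol to its barrier in the gas phase to estimate the one in the conductor-like model of toluene; that estimate has a margin of 0.6 kcal/mol, the farthest that the span runs from its median; the margin speaks of the shift alone and leaves open whether the continuum model is right; the margin of this class is larger than half of its median shift (0.6 kcal/mol against 0.7 kcal/mol): in eight of ten counted steps the barrier shifts the same way, by +0.4 kcal/mol at one end and +1.3 kcal/mol at the other. Carried out on this step, the rule gives 6.3 kcal/mol plus 0.7 kcal/mol, that is 7.0 kcal/mol, while the conductor-like model of toluene gives 7.6 kcal/mol, a distance of 0.6 kcal/mol, inside the margin; without the 0.7 kcal/mol of the rule the gap is 1.3 kcal/mol.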